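Which groups touch the reacting atoms? The step as drawn for the trifluoromethyl member is `Clc1ccccc1[C:4]#[N+:8][O-:3].FC(F)(F)[C:1]#[CH:5]>>FC(F)(F)[c:1]1[c:4](-c2ccccc2Cl)[n:8][o:3][cH:5]1`. On one side stands the nitrile oxide `[O-:3][N+:8]#[C:4]c1ccccc1Cl`, the same molecule in all four members. Its carbon C4 carries a benzene ring with a chlorine on the ring carbon next to the point of attachment. C4 is triply bonded to N8, which bears a formal positive charge, and N8 is joined to O3, which bears a formal negative charge. On the other side stands a terminal alkyne. Its carbon C5 carries a hydrogen, and its carbon C1 carries the group that varies. Two bonds form, C4-C1 and O3-C5, and at the transition state the reacting atoms make up a ring of five atoms.

What differs between the members, and where does it sit? The four alkynes are `[CH:5]#[C:1]C(F)(F)F` for the trifluoromethyl member, `[CH:5]#[C:1]OC` for the methoxy member, `[CH:5]#[C:1]C1CC1` for the cyclopropyl member and `[CH:5]#[C:1]C` for the methyl member. The varied group is bonded directly to a reacting atom, C1, the atom that is to bond to C4, and C4 in turn bears the chlorophenyl ring. The nitrile oxide and the hydrogen on C5 stay as drawn from member to member. Every member gives the same kind of ring, drawn for the methoxy member as `CO[c:1]1[c:4](-c2ccccc2Cl)[n:8][o:3][cH:5]1`, where C1 stands between C4 and C5 and its group sits on the ring atom next to the one bearing the chlorophenyl ring.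

How do the members group as drawn? The atom that touches C1 divides them. In the methoxy member that atom is an oxygen, which carries a methyl group. In the other three it is a carbon: in the trifluoromethyl member this carbon bears three fluorine atoms, in the methyl member three hydrogens, and in the cyclopropyl member it belongs to a three-membered ring.

Which way should the barriers run, judged from the drawings alone? The forecaster pictured the nitrile oxide as electrophilic at its carbon and nucleophilic at its oxygen. It reasoned that the group on C1 would decide the ranking by tuning the alkyne's frontier orbitals for this orientation. The forecaster reasoned that a strong donor like the methoxy group would push electron density toward C5, and that C5 would then want to bond to C4 and not to O3. It reasoned that the orientation drawn here would fight this polarization, and it expected the highest barrier for the methoxy member. The cyclopropyl group was thought to be a weaker donor of the same kind, and the forecaster expected that member next in line below the methoxy member. The methyl group was thought to be a mild donor, and the forecaster expected its barrier to come below the cyclopropyl member's. The forecaster reasoned that the trifluoromethyl group would withdraw electrons and lower the alkyne's empty orbital. It argued that the same pull would polarize the alkyne in the direction that suits attack by oxygen at C5, and it expected the lowest barrier of the four there.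

How high are the climbs? To put heights on them, note that unless something else is named, barriers are counted from the separated molecules and given in electronic energy, in the gas phase, at ωB97M-V/def2-TZVP//B3LYP-D3(BJ)/def2-SVP. The blind forecast that the barriers would rise in the order the trifluoromethyl member, the methyl member, the cyclopropyl member and the methoxy member holds as far as the calculation tells them apart: in rising order of the barrier in electronic energy above the separated molecules at ωB97M-V/def2-TZVP//B3LYP-D3(BJ)/def2-SVP in the gas phase: the trifluoromethyl member, 10.5 kcal/mol; the cyclopropyl member, 15.3 kcal/mol, and the methoxy member, 16.2 kcal/mol, and the methyl member, 16.3 kcal/mol, about the same. Across the series the calculation finds a range of 5.8 kcal/mol between the lowest and the highest value of the barrier in electronic energy above the separated molecules at ωB97M-V/def2-TZVP//B3LYP-D3(BJ)/def2-SVP in the gas phase in the series. With the energies taken from the method that optimised the structures, the spread is a range of 5.4 kcal/mol between the lowest and the highest value of the barrier in electronic energy above the separated molecules at B3LYP-D3(BJ)/def2-SVP in the gas phase in the series.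

Which other quantity changes from member to member? Take the whole step, from the two reactants to the drawn ring. In rising order of the reaction energy in electronic energy between the separate, relaxed molecules of the two sides at ωB97M-V/def2-TZVP//B3LYP-D3(BJ)/def2-SVP in the gas phase: the trifluoromethyl member, -87.2 kcal/mol; the methoxy member, -86.0 kcal/mol; the cyclopropyl member, -82.2 kcal/mol, and the methyl member, -81.2 kcal/mol, about the same.

What does the saddle point itself look like? The two new bonds are the place to look, and their lengths come from the optimised structures. For C4-C1, in rising order of the length of C4-C1 at the transition state: the methoxy member, 2.21 Å, and the cyclopropyl member, 2.23 Å, and the methyl member, 2.24 Å, about the same; the trifluoromethyl member, 2.28 Å. For O3-C5, in rising order of the length of O3-C5 at the transition state: the trifluoromethyl member, 2.21 Å; the cyclopropyl member, 2.26 Å, and the methyl member, 2.27 Å, about the same; the methoxy member, 2.33 Å.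

How far have those two bonds come on their way to the product? For this question, the bond orders are of Wiberg's kind, in the IAO basis, at B3LYP-D3(BJ)/def2-SVP. Over the series, the transition state is early in all four members. Each member can now be read on its own, starting with the trifluoromethyl group on C1. There, C4-C1 has covered 20% of the way to its product bond order at the transition state of the trifluoromethyl member, and O3-C5 has covered 20% of the way to its product bond order. In the words of the calculation's comparison, O3-C5 and C4-C1 are about equally far along at the transition state of the trifluoromethyl member. Turning to the oxygen-bearing group, C4-C1 has covered 22% of the way to its product bond order at the transition state of the methoxy member, and O3-C5 has covered 18% of the way to its product bond order. The cyclopropyl group comes next: C4-C1 has covered 22% of the way to its product bond order at the transition state of the cyclopropyl member, and O3-C5 has covered 20% of the way to its product bond order. For this member, C4-C1 and O3-C5 are about equally far along at the transition state of the cyclopropyl member. With the methyl group on C1, C4-C1 has covered 22% of the way to its product bond order at the transition state of the methyl member, and O3-C5 has covered 19% of the way to its product bond order. Here too, C4-C1 and O3-C5 are about equally far along at the transition state of the methyl member.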